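I read the groups off the drawing: `c1(nc(C#Cc2ccn[c:8](c2)[Cl:2])c(C)n1-c1ccc(OC(F)(F)F)cc1)C.[c:5]1([O-:7])ccccc1>>c1cn[c:8](cc1C#Cc1c(n(c(C)n1)-c1ccc(cc1)OC(F)(F)F)C)[O:7][c:5]1ccccc1.[Cl-:2]`. C8 carries Cl2. Its ring neighbours are the ring nitrogen and a carbon that bears hydrogen. That ring has six members, one of them nitrogen. The next ring carbon along carries the alkyne. The other alkyne carbon joins a five-membered ring with two nitrogens. That five-membered ring carries two methyl groups and an aryl ring with a trifluoromethoxy group. O7 is the other reacting atom. It bears the negative charge and sits on C5 of a plain phenyl ring.

I commit to the bond list. C8-O7 forms. C8-Cl2 breaks. Cl2 leaves as chloride.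

As drawn, the step is an attack of an anion on an aromatic carbon that carries a halogen.

What would one expect from the structures alone? The forecaster reasoned that one ring nitrogen and a good leaving group would allow no long-lived addition intermediate. It pictured a single transition state with the incoming oxygen well engaged and the chlorine bond stretched only moderately. The forecaster reasoned that ion-dipole attraction would bring the electronic energy of that transition state near the level of the separated partners. It reasoned that bringing two species together would then cost free energy at a standard state. The forecaster concluded that the barrier would be the sum of these two terms.

Now I test that, geometry before energy. The optimised structure of the transition state has 1.76 Å for C8-O7 and 1.82 Å for C8-Cl2 at the saddle. The guess of 1.82 Å for C8-O7 is 0.06 Å longer than the calculated value. On the leaving side, the guess of 2.08 Å for C8-Cl2 is 0.26 Å longer than the calculated value. For scale I take C8-Cl2 measuring 1.75 Å at the path's reactant end and C8-O7 measuring 1.36 Å in the path's last minimum.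

Next I want the bonding itself. Bond orders (Wiberg) and charges come from GFN2-xTB. I read a bond order of 0.49 for C8-O7 at the saddle and a bond order of 0.86 for C8-Cl2. Which partner gives electrons? The phenoxide has given up charge at the saddle point; the substrate has taken up charge at the saddle point.

Now the height. The zero is the isolated molecules, in gas-phase free energy (Grimme's treatment of low modes, 1 atm and 298 K), if nothing else is said. A neural network potential named OrbMol v2 yielded the energies and coordinates. The step has to clear a 17.5 kcal/mol barrier. The blind forecast of 15.0 kcal/mol for the barrier lies 2.5 kcal/mol under the calculated value. Last comes a reaction energy that comes to -15.9 kcal/mol between the separate, relaxed molecules of the two sides. One starting conformer lies behind the barrier. The potential was built to copy ωB97M-V in def2-TZVPD. To agree with DFT on similar steps, the energy of the saddle point was lowered by three tenths of a kcal/mol.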